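Which bonds must be made and broken in the step `Brc1ccc(/[N:5]=[CH:2]/[CH:4]=[N+:1]=[N-:8])cc1>>Brc1ccc(-[n:5]2[n:8][n:1][cH:4][cH:2]2)cc1`, and how does this step stand in its class? The step drawn here, read from left to right, is a ring closure of an alpha-diazoimine to a 1,2,3-triazole. N5-N8 has to be made, and it is the one new bond of the step. No bond is gone: every pair of atoms bonded in the reactant is still bonded in the product. The reactant is an open chain in which N5, C2, C4, N1 and N8 stand in a row. N5 is an imine nitrogen: it carries the para-bromophenyl group and is doubly bonded to C2. C2 and C4 each carry one hydrogen and are joined by a single bond. C4 bears the diazo group, with N1 as its central nitrogen, formally positive, and N8 as its terminal nitrogen, formally negative and bonded to no other atom. The product's ring has five members, three nitrogens and two carbons, and the molecule is drawn with no formal charges. N5 now has the aryl group, C2 and N8 as its three neighbours. Written with localised bonds, N5-C2 and C4-N1 drop to single bonds and C2-C4 rises to a double bond. The two levels differ in how the energy is computed, not in the structures: the geometries are those of B3LYP-D3(BJ)/def2-SVP; by reaction energy is meant the difference between the reactant and the product, each at its lowest located minimum; electronic energies in the gas phase are used throughout. At B3LYP-D3(BJ)/def2-SVP this step's reaction energy is -17.5 kcal/mol; at B3LYP-D3(BJ)/def2-TZVP it is -15.2 kcal/mol: a shift of +2.3 kcal/mol. In this class, with 92 steps counted, shifts run from +1.9 kcal/mol to +2.8 kcal/mol in eight cases of ten, with a median of +2.3 kcal/mol; this step is among those counted and lies inside that span. For a further step of this class, the class's rule gives that step's reaction energy at B3LYP-D3(BJ)/def2-TZVP as the one at B3LYP-D3(BJ)/def2-SVP plus 2.3 kcal/mol, with a margin of 0.5 kcal/mol, that span's farthest reach from its median; what the margin covers is the shift's spread among the counted steps, not the error of either level. On this step -17.5 kcal/mol plus 2.3 kcal/mol gives -15.2 kcal/mol, which is the value computed at B3LYP-D3(BJ)/def2-TZVP to the tenth; without the median shift the two values lie 2.3 kcal/mol apart.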